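`N[c:7]1o[cH:5][c:4](N)[cH:2]1`

What do you have to make and break among C7, C5, C4 and C2 in `N[c:7]1o[cH:5][c:4](N)[cH:2]1>>N[C@@:7]12O[C@@H:5]1[C:4](N)=[CH:2]2`? The class of this step gathers steps that start from one molecule, drawn from a public data set and recomputed alike, in each of which, as here, a carbon-carbon bond forms, an aromatic carbon-carbon bond becomes a double bond, two aromatic carbon-carbon bonds become single bonds and two aromatic carbon-oxygen bonds become single bonds. Membership goes by the changing bonds and by which of them share an atom, not by what else the molecule bears; the largest member has 10 non-hydrogen atoms.

Start with the reactant, which you can draw as a furan: a five-membered ring of one oxygen and four carbons, running C7, C2, C4, C5 and back through the oxygen. What sits on those four carbons? C7 and C4 each carry an amino group, while C2 and C5 each carry one hydrogen. C7 and C5 are the two carbons bonded to the oxygen, and in the reactant they have no bond to each other. Now look for the one new bond: C7-C5 forms. Does anything break outright? Look at the drawing and you find nothing that does; the remaining changes are changes of order. C7-C2 drops to a single bond, C4-C5 drops to a single bond, and C4-C2 rises to a double bond. What do you have in the product? A three-membered ring of C7, C5 and the oxygen, fused along C7-C5 to a four-membered carbon ring that holds the C4-C2 double bond. C7 now bears its amino group, the oxygen, C5 and C2; C5 bears its hydrogen, the oxygen, C7 and C4.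

Counted from the minimum at the reactant end of the path: electronic energies, gas phase, geometries from B3LYP-D3(BJ)/def2-SVP throughout. From B3LYP-D3(BJ)/def2-SVP to ωB97M-V/def2-TZVP this step's barrier goes from 77.2 kcal/mol to 75.1 kcal/mol: by -2.1 kcal/mol. The 61 steps of its class computed alike show -2.3 kcal/mol in the median for that change, eight of ten between -3.2 kcal/mol and -1.2 kcal/mol: this step lies inside that span. For a next step computed alike expect the barrier at ωB97M-V/def2-TZVP within 1.1 kcal/mol of its barrier at B3LYP-D3(BJ)/def2-SVP plus the class's median: it held in eight of ten or more of these steps. This step's own barriers, 77.2 kcal/mol at B3LYP-D3(BJ)/def2-SVP and 75.1 kcal/mol at ωB97M-V/def2-TZVP, differ by 2.1 kcal/mol; with the median added the sum reads 74.9 kcal/mol and misses by 0.2 kcal/mol: within the allowance. This step is one of the 61 steps counted.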